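Which bonds change in the step `[H]/N=[CH:4]/[O:7]CC#N.O=[CH:5]O>>N#CC[OH:7].[H]/N=[CH:4]/[C:5](=O)O`, and how far, and which way, is the barrier of this step corrected?

On C4 of `[H]/N=[CH:4]/[O:7]CC#N` sit a hydrogen, O7 and a double bond to a nitrogen that bears its own hydrogen; O7 is joined in turn to a methylene group carrying the cyano group. On C5 of formic acid, `O=[CH:5]O`, sit a carbonyl oxygen, a hydroxyl group and H5. The class of this step gathers steps that start from two molecules, drawn from a public data set and recomputed at one level, in each of which, as here, a carbon-carbon bond forms, a hydrogen-oxygen bond forms, a carbon-hydrogen bond breaks and a carbon-oxygen bond breaks. In the steps of one class the same bonds change and the same ones share an atom; the members have at most 10 non-hydrogen atoms.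

The first molecule is an imidate, the second a carboxylic acid. Two bonds break: H5-C5 at the acid carbon and O7-C4 at the imidate carbon. Two bonds form: C5-C4 joins the two carbons, and O7-H5 joins the acid's hydrogen to the imidate's oxygen. At the saddle point C4, C5, H5 and O7 form a ring of four atoms. In the products O7 bears the former H5 as the hydroxyl group of hydroxyacetonitrile, `N#CCO`, and C5, now bound to C4 in place of H5, is the carboxylic acid carbon of iminoacetic acid, `[H]/N=[CH:4]/[C:5](=O)O`, with C4 as its imine carbon.

The two barriers told here count from the separated molecules; in this class two molecules meet at the saddle point; all at B3LYP-D3(BJ)/def2-SVP in the gas phase, the geometries and harmonic frequencies too. Vibrations keep half a quantum each even at absolute zero: the zero-point energy; its change on the way to the saddle point goes into the barrier. -3.2 kcal/mol: that is the correction of this step, whose barrier is 79.1 kcal/mol in electronic energy and 75.9 kcal/mol with zero-point energy. In the 71 steps counted for this class the median correction is -3.0 kcal/mol, four in five from -4.0 kcal/mol to -2.1 kcal/mol; this step's correction lies inside that range. On a further step of the class take 3.0 kcal/mol off the electronic barrier and keep a margin of 1.0 kcal/mol: that held in at least four of five counted steps. On this step the rule predicts 76.1 kcal/mol, the calculation finds 75.9 kcal/mol, 0.2 kcal/mol away, inside the margin.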